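Note to self on calibration. The forecaster could see the two drawn molecules, the product, the list of bonds that change, the endo, s-cis shape, and the level and medium. It could see no energy, no length and no bond order. The reaction as drawn is `C[C:4]1=[CH:3][CH:6]=[CH:7]C1.O=C[CH:5]=[CH2:8]>>C[C@@:4]12C[C@@H:7]([CH:6]=[CH:3]1)[CH2:8][C@H:5]2C=O`, and partner A is `C[C:4]1=[CH:3][CH:6]=[CH:7]C1`, which bears C3, C4, C6 and C7, and partner B is `[CH2:8]=[CH:5]C=O`, which bears C5 and C8. C4 carries the methyl group and C7 is the other end of the four-carbon chain in the five-membered ring. C5 bears the aldehyde group and C8 is the methylene end. Two bonds form, namely C4-C5 and C7-C8.

Now the reasoning, from the structures alone. The forecaster reasoned that the aldehyde group pulls electrons out of the alkene, so that C8 should be the electrophilic end. It reasoned that the methyl group pushes density toward C7, which it thought to be the nucleophilic and open terminus of the ring. From this it expected C7-C8 to be the short contact at the saddle point, and it expected C4-C5 to stay long. On the barrier, the forecaster argued that a ring-locked four-carbon unit and an aldehyde-bearing alkene should react readily, and it expected the cost of bringing two molecules together to come on top in free energy. On position, the forecaster judged that the new bonds would be short of product length, and with the uneven bond formation in mind it guessed an early saddle point.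

On to the calculation, geometry before energy. The optimised saddle point, a ring of six reacting atoms, has C4-C5 measuring 2.64 Å at the transition state. The forecast of 2.52 Å for C4-C5 came out 0.12 Å too short, which counts as a hit. The other contact comes out as C7-C8 measuring 2.01 Å. For this second length, the forecast of 2.12 Å for C7-C8 came out 0.11 Å too long, which counts as a hit. For scale, the product end of the path has C4-C5 measuring 1.60 Å at the product end of the path and C7-C8 measuring 1.56 Å.

Next, how high the climb is. A word on conventions: energies are given in free energy (low modes after Grimme, 1 atm) at ωB97M-V/def2-TZVP//B3LYP-D3(BJ)/def2-SVP in the gas phase, unless something else is named, and a barrier is counted from the separated molecules. Splitting the electronic part into its terms, the 13.9 kcal/mol of electronic energy to distort partner A, the 10.6 kcal/mol of electronic energy to distort partner B and the electronic interaction energy of -19.3 kcal/mol between them add up to the barrier of 5.2 kcal/mol in electronic energy above the separated molecules at B3LYP-D3(BJ)/def2-SVP in the gas phase. The climb itself comes out as a 27.0 kcal/mol barrier in free energy (low modes after Grimme, 1 atm) above the separated molecules at ωB97M-V/def2-TZVP//B3LYP-D3(BJ)/def2-SVP in the gas phase. Verdict on the height: the blind forecast of 24.0 kcal/mol for the barrier in free energy (low modes after Grimme, 1 atm) above the separated molecules at ωB97M-V/def2-TZVP//B3LYP-D3(BJ)/def2-SVP in the gas phase came out 3.0 kcal/mol too low. Across the whole step the calculation finds a reaction energy in free energy (low modes after Grimme, 1 atm) between the separate, relaxed molecules of the two sides at ωB97M-V/def2-TZVP//B3LYP-D3(BJ)/def2-SVP in the gas phase that comes to -9.4 kcal/mol.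

What remains is where the saddle point sits along the path. One definition is needed here: by bond order is meant the Wiberg bond order in the IAO basis, by charge the IAO charge, at B3LYP-D3(BJ)/def2-SVP. Bond by bond, C4-C5 has made 19% of its change in bond order at the transition state, and C7-C8 has made 49% of its change in bond order. Over both, the two forming bonds have made 34% of their change in bond order on average. The blind forecast that the transition state would be early holds: the saddle point is early.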